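`C1CC1[C:2]([O:5][CH2:3][CH:6]=[CH2:8])=[S:9]`

The carbon C2 of `C1CC1[C:2]([O:5][CH2:3][CH:6]=[CH2:8])=[S:9]` bears a cyclopropyl ring, a double bond to S9 and a single bond to O5; O5 carries an allyl chain through its methylene C3, and C6 links C3 to the terminal alkene carbon C8. The reaction as drawn is `C1CC1[C:2]([O:5][CH2:3][CH:6]=[CH2:8])=[S:9]>>C1CC1[C:2](=[O:5])[S:9][CH2:8][CH:6]=[CH2:3]`. The step drawn here, read from left to right, is a concerted [3,3] rearrangement of an O-allylic thiono compound to the S-allylic thiolo compound. In it S9-C8 forms and O5-C3 breaks. C2-O5 rises to a double bond and S9-C2 drops to a single bond; in the allyl unit, C3-C6 rises to a double bond and C6-C8 drops to a single bond. The product `[CH2:3]=[CH:6][CH2:8][S:9][C:2](=[O:5])C1CC1` has the carbonyl oxygen O5 and S9 on C2, and S9 carries the allyl chain through C8, with C3 as the terminal methylene of the alkene. On geometries from B3LYP-D3(BJ)/def2-SVP throughout: electronic energies in the gas phase, with barriers from the reactant at its lowest located minimum. The path computed for this step runs through the chair saddle point. Between B3LYP/def2-SVP and B3LYP-D3(BJ)/def2-SVP this step's barrier moves by -2.5 kcal/mol: from 32.6 kcal/mol to 30.1 kcal/mol. Its class, 201 steps computed alike, has a median of -2.2 kcal/mol for that change, with eight of ten from -3.5 kcal/mol to -1.0 kcal/mol: this step lies inside that span. For a next step computed alike expect the barrier at B3LYP-D3(BJ)/def2-SVP within 1.3 kcal/mol of its barrier at B3LYP/def2-SVP plus the class's median: eight of ten or more of the counted steps lay inside. If nothing is added, this step's barrier at B3LYP/def2-SVP is 2.5 kcal/mol off the one at B3LYP-D3(BJ)/def2-SVP; the sum with the median, 30.4 kcal/mol, is 0.3 kcal/mol off, within the allowance. This step is one of the 201 steps counted.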